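What sits on the atoms that react? In the dipole `c1ccc([N+:8](=[CH2:9])[O-:4])cc1`, N8 bears a phenyl group and the formal positive charge, O4 bears the formal negative charge, and C9 is a methylene end. In the alkene `C/[CH:5]=[CH:1]\OC(F)(F)F`, C5 bears a methyl group and C1 bears a trifluoromethoxy group, and these two groups stand cis.

What has to be known next is which alkene carbon meets which end of the dipole. In one pairing, `c1ccc([N+:8](=[CH2:9])[O-:4])cc1.C/[CH:5]=[CH:1]\OC(F)(F)F>>C[C@@H:5]1[O:4][N:8](c2ccccc2)[CH2:9][C@@H:1]1OC(F)(F)F`, C9-C1 and O4-C5 form, and the methyl-bearing carbon ends up bonded to oxygen. In the other, `c1ccc([N+:8](=[CH2:9])[O-:4])cc1.C/[CH:5]=[CH:1]\OC(F)(F)F>>C[C@@H:5]1[CH2:9][N:8](c2ccccc2)[O:4][C@@H:1]1OC(F)(F)F`, C9-C5 and O4-C1 form, and the methyl-bearing carbon ends up bonded to carbon. On either side, C1-C5 drops to a single bond and C9-N8 drops to a single bond. Each pairing has an endo and an exo form, named by the methyl group, and that makes four paths from the same two molecules: the exo path at carbon, the endo path at carbon, the exo path at oxygen and the endo path at oxygen. Each has a ring of five reacting atoms at its transition state.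

Any claim about those transition states needs a yardstick. By bond order is meant the Wiberg bond order in the IAO basis, by charge the IAO charge, at B3LYP-D3(BJ)/def2-SVP.

What do the structures alone suggest? The forecaster reasoned that the oxygen on C1 would polarise the double bond. It expected C5 to be the more nucleophilic alkene carbon. It reasoned that C9 would be the electrophilic end of the dipole and that O4 would be the nucleophilic end. The forecaster expected that C9 would pair with C5 and that O4 would pair with C1. The forecaster expected that both paths at carbon would lie below both paths at oxygen. The forecaster reasoned that the endo arrangement would push both cis groups toward the phenyl-bearing nitrogen. It expected that exo would lie below endo within each pairing. The full order, from the lowest barrier up, should run exo at carbon, endo at carbon, exo at oxygen, endo at oxygen.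

The level is ωB97M-V/def2-TZVP//B3LYP-D3(BJ)/def2-SVP in the gas phase, the energies are given in electronic energy and a barrier is counted from the separated molecules, unless something else is named. On the four barriers: the blind forecast that the barriers would rise in the order the exo methyl-bearing carbon at carbon path, the endo methyl-bearing carbon at carbon path, the exo methyl-bearing carbon at oxygen path and the endo methyl-bearing carbon at oxygen path does not hold: in rising order of the barrier in electronic energy above the separated molecules at ωB97M-V/def2-TZVP//B3LYP-D3(BJ)/def2-SVP in the gas phase: the exo methyl-bearing carbon at oxygen path, 9.4 kcal/mol, and the exo methyl-bearing carbon at carbon path, 9.5 kcal/mol, about the same; the endo methyl-bearing carbon at carbon path, 11.2 kcal/mol, and the endo methyl-bearing carbon at oxygen path, 11.5 kcal/mol, about the same.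

Can the two exo paths be told apart? The barrier in electronic energy above the separated molecules at ωB97M-V/def2-TZVP//B3LYP-D3(BJ)/def2-SVP in the gas phase of the exo methyl-bearing carbon at oxygen path and that of the exo methyl-bearing carbon at carbon path lie 0.1 kcal/mol apart, which counts as about the same. The exo methyl-bearing carbon at oxygen path and the exo methyl-bearing carbon at carbon path lie too close to name a winner. And the two endo paths, set against the exo path at oxygen? The barrier in electronic energy above the separated molecules at ωB97M-V/def2-TZVP//B3LYP-D3(BJ)/def2-SVP in the gas phase of the endo methyl-bearing carbon at carbon path lies 1.8 kcal/mol above that of the exo methyl-bearing carbon at oxygen path. The barrier in electronic energy above the separated molecules at ωB97M-V/def2-TZVP//B3LYP-D3(BJ)/def2-SVP in the gas phase of the endo methyl-bearing carbon at oxygen path lies 2.1 kcal/mol above that of the exo methyl-bearing carbon at oxygen path.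

Where along the reaction do the saddle points stand? The transition state is early in all four paths. How far has each new bond come? C9-C5 has covered 38% of the way to its product bond order at the transition state of the exo methyl-bearing carbon at carbon path, and O4-C1 has covered 27% of the way to its product bond order. C9-C5 has covered 39% of the way to its product bond order at the transition state of the endo methyl-bearing carbon at carbon path, and O4-C1 has covered 28% of the way to its product bond order. C9-C1 has covered 37% of the way to its product bond order at the transition state of the exo methyl-bearing carbon at oxygen path, and O4-C5 has covered 32% of the way to its product bond order. C9-C1 has covered 39% of the way to its product bond order at the transition state of the endo methyl-bearing carbon at oxygen path, and O4-C5 has covered 32% of the way to its product bond order.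

What do the two alkene carbons carry at these points? The exo path at carbon shows a charge of -0.18 e on C5 at the transition state of the exo methyl-bearing carbon at carbon path and a charge of 0.09 e on C1. The exo path at oxygen shows a charge of -0.02 e on C1 at the transition state of the exo methyl-bearing carbon at oxygen path and a charge of -0.07 e on C5. The endo path at carbon shows a charge of -0.17 e on C5 at the transition state of the endo methyl-bearing carbon at carbon path and a charge of 0.08 e on C1. The endo path at oxygen shows a charge of -0.01 e on C1 at the transition state of the endo methyl-bearing carbon at oxygen path and a charge of -0.07 e on C5.

What do the same saddle points give at the geometry's own level? The exo path at carbon has a 3.9 kcal/mol barrier in electronic energy above the separated molecules at B3LYP-D3(BJ)/def2-SVP in the gas phase on the exo methyl-bearing carbon at carbon path. The exo path at oxygen has a 4.1 kcal/mol barrier in electronic energy above the separated molecules at B3LYP-D3(BJ)/def2-SVP in the gas phase on the exo methyl-bearing carbon at oxygen path. The endo path at carbon has a 4.3 kcal/mol barrier in electronic energy above the separated molecules at B3LYP-D3(BJ)/def2-SVP in the gas phase on the endo methyl-bearing carbon at carbon path. The endo path at oxygen has a 5.6 kcal/mol barrier in electronic energy above the separated molecules at B3LYP-D3(BJ)/def2-SVP in the gas phase on the endo methyl-bearing carbon at oxygen path.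

And the products? In rising order of the reaction energy in electronic energy between the separate, relaxed molecules of the two sides at ωB97M-V/def2-TZVP//B3LYP-D3(BJ)/def2-SVP in the gas phase: the endo methyl-bearing carbon at carbon path, -44.8 kcal/mol, and the exo methyl-bearing carbon at carbon path, -44.8 kcal/mol, about the same; the exo methyl-bearing carbon at oxygen path, -40.3 kcal/mol; the endo methyl-bearing carbon at oxygen path, -38.5 kcal/mol.

Does the reaction energy go along with the barrier here?

Among the four paths, in two of the three pairs that differ in both, the lower barrier in electronic energy above the separated molecules at ωB97M-V/def2-TZVP//B3LYP-D3(BJ)/def2-SVP in the gas phase goes with the lower reaction energy between the separate, relaxed molecules of the two sides, in the other one with the higher: the two do not go one way together; in one further pair the barrier differs though the reaction energy does not.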